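What becomes of the barrier of this step between two kinds of calculation, and what do I allow for on a next step of its class?

Keep an eye on the groups as you read the drawing: `CC[C:7]1=[CH:5][C@H:9](C)[O:8]1>>CC[C:7](/[CH:5]=[CH:9]/C)=[O:8]`. The step drawn here, read from left to right, is a four-electron ring opening of a 2H-oxete.

Let us go through it slowly, group by group. The reactant is a four-membered ring of three carbons and one oxygen, with one carbon-carbon double bond in it. C7 carries an ethyl group; it is bonded to the ring oxygen O8 and doubly bonded to C5. C5 carries one hydrogen and no other group. C9 is the saturated ring carbon: it carries a methyl group and one hydrogen, stands between C5 and O8, and is the one stereocentre of the molecule, with its configuration drawn. O8 carries nothing beyond its two ring bonds, to C7 and C9. The ethyl and methyl groups stay on their carbons from left to right.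

Now the bonds, read from the labels. O8-C9 breaks, and with it the ring is gone. O8-C7 rises to a double bond. C5-C9 rises to a double bond. C7-C5 drops to a single bond. The drawing shows no bond forming between atoms that were apart in the reactant.

The product is an open-chain ketone: C7 is now a carbonyl carbon bearing the ethyl group, and the new double bond from C5 to C9 is drawn trans, with C9 bearing the methyl group and its hydrogen. The stereocentre at C9 is gone.

Electronic energies in the gas phase, barriers from the reactant at its lowest located minimum; both levels on geometries from B3LYP-D3(BJ)/def2-SVP. From B3LYP/def2-SVP to B3LYP-D3(BJ)/def2-SVP this step's barrier goes from 24.1 kcal/mol to 23.6 kcal/mol: by -0.5 kcal/mol. The class's own record, 206 steps computed alike: a median move of -0.5 kcal/mol, eight of ten from -0.9 kcal/mol to 0.0 kcal/mol: this step lies inside that span. Between B3LYP/def2-SVP and B3LYP-D3(BJ)/def2-SVP the class's median move is small, -0.5 kcal/mol: on a next step of this class computed alike it is the allowance that counts: 0.5 kcal/mol around the barrier at B3LYP/def2-SVP with the median added, as in eight of ten or more of these steps. For this step the sum is 23.6 kcal/mol and the barrier at B3LYP-D3(BJ)/def2-SVP 23.6 kcal/mol: 0.0 kcal/mol apart, within the allowance.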